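Which bonds change in the step `CC(C)[C:1]#[N+:10][CH-:4][CH:3]=[C:5](C)[CH3:9]>>CC(C)/[CH:1]=[N:10]/[CH:4]=[CH:3]\[C:5](C)=[CH2:9]`, and how far apart do its barriers lie in two kinds of calculation? C1 bears an isopropyl group and is triply bonded to N10, which holds the formal positive charge; C4, the neighbour of N10, holds the formal negative charge and one hydrogen. C3 links C4 to C5, and C5 bears a methyl group beside the methyl carbon C9, which carries H9. As drawn, from left to right, this step is a [1,6] shift of hydrogen from a methyl group, cis to the dipole on the far carbon of the vinyl group, to the nitrile carbon of a C-vinyl nitrile ylide, giving a 2-azatriene. The bond H9-C9 breaks and the bond H9-C1 forms. In the product `[CH2:9]=[C:5](C)/[CH:3]=[CH:4]\[N:10]=[CH:1]\C(C)C`, which carries no formal charges, C1 bears the former H9 and the isopropyl group and is doubly bonded to N10. C9-C5 rises to a double bond, which makes C9 a methylene end; C3-C4 rises to a double bond, and C5-C3 drops to a single bond. Geometries from B3LYP-D3(BJ)/def2-SVP; on them electronic energies in the gas phase, barriers from the reactant at its lowest located minimum. At B3LYP-D3(BJ)/def2-SVP this step's barrier is 13.3 kcal/mol, at ωB97M-V/def2-TZVP 15.5 kcal/mol: a move by +2.2 kcal/mol. The median move among 166 steps of its class computed alike is +2.8 kcal/mol; eight of ten of those steps lie between +2.0 kcal/mol and +3.6 kcal/mol: this step lies inside that span. What carries over to a next step computed alike is the barrier at B3LYP-D3(BJ)/def2-SVP plus the class's median, with an allowance of 0.8 kcal/mol, as an estimate of the barrier at ωB97M-V/def2-TZVP: eight of ten or more of the counted steps lay inside. If nothing is added, this step's barrier at B3LYP-D3(BJ)/def2-SVP is 2.2 kcal/mol off the one at ωB97M-V/def2-TZVP; the sum with the median is 16.1 kcal/mol, 0.6 kcal/mol the distance left: within the allowance. This step belongs to the 166 steps counted.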